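The bonds that have to be made and broken are read from `C[C:5]1=[C:1](C)[C@@H:3](Br)[C:4]1=O>>C[C:5](/[C:1](C)=[CH:3]\Br)=[C:4]=O`. As drawn, from left to right, this step is an electrocyclic ring opening of a cyclobutenone to a vinylketene. The reactant is a four-membered carbon ring with one double bond in the ring and one ketone carbonyl group on it. C4-C3 breaks, and no bond forms between atoms that were unbonded in the reactant. C4-C5 rises to a double bond, C1-C3 rises to a double bond, and C5-C1 drops to a single bond. C5 and C1 each carry a methyl group. C4 bears the carbonyl oxygen and, in the open-chain product, stands between C5 and that oxygen with a double bond to each. C3, a stereocentre in the reactant, bears bromine and hydrogen; in the product it is an alkene carbon, and the drawing places its bromine cis to C5 across C1-C3. A solvent model enters by single points alone, on the geometries optimised in the gas phase; the level is B3LYP-D3(BJ)/def2-SVP throughout, and the kind of energy is electronic; barriers are heights above the reactant at its lowest located minimum. This step has a barrier of 35.1 kcal/mol in the gas phase and one of 36.7 kcal/mol in a conductor-like polarizable continuum model of acetonitrile: the change of medium shifts the barrier by +1.6 kcal/mol. Among the steps counted for the class, 919 in all, the shift of the barrier has +1.4 kcal/mol as its median and +0.4 kcal/mol to +2.1 kcal/mol as the span of eight in ten; this step belongs to those counted and lies within that span. Should a further step of the class come up, add 1.4 kcal/mol to the value in the gas phase, and the result estimates that step's barrier in the conductor-like model of acetonitrile; the margin on that is 1.0 kcal/mol, the farthest that the span runs from its median; the margin speaks of the shift alone and leaves open whether the continuum model is right; the margin of this class is larger than half of its median shift (1.0 kcal/mol against 1.4 kcal/mol): in eight of ten counted steps the barrier shifts the same way, by +0.4 kcal/mol at one end and +2.1 kcal/mol at the other. For the step at hand, 35.1 kcal/mol plus 1.4 kcal/mol gives 36.5 kcal/mol; computed in the conductor-like model of acetonitrile, the barrier is 36.7 kcal/mol; the two lie 0.2 kcal/mol apart, inside the margin; with nothing added the gap would be 1.6 kcal/mol.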